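Bonds to make in `[CH:8]#[N+:9][CH2-:6].CN(C)C(=O)[C:7](C)=[CH2:5]>>CN(C)C(=O)[C@@:7]1(C)[CH2:6][N:9]=[CH:8][CH2:5]1`: C8-C5 and C6-C7. As drawn, from left to right, this step is a 1,3-dipolar cycloaddition of a nitrile ylide to an alkene. The ylide is `[CH:8]#[N+:9][CH2-:6]`, a chain of three heavy atoms: C8 carries one hydrogen and a triple bond to N9, N9 carries the formal plus charge, and C6 is a methylene end with the formal minus charge. Note to self: neither carbon end of the ylide has a substituent, just hydrogens. The alkene is `CN(C)C(=O)[C:7](C)=[CH2:5]`. Its C5 is a bare methylene end, while C7 carries a methyl group and the dimethylamide group, attached through the carbonyl carbon. C5-C7 drops to a single bond. The product `CN(C)C(=O)[C@@:7]1(C)[CH2:6][N:9]=[CH:8][CH2:5]1` is an uncharged five-membered ring of C5, C7, C6, N9 and C8, and its one double bond joins C8 and N9. In that ring C8 bears one hydrogen, C5 and C6 are methylene carbons, and C7 is a quaternary stereocentre, drawn as one enantiomer, bearing the methyl and amide groups. Counted from the separated molecules: electronic energies, gas phase, geometries from B3LYP-D3(BJ)/def2-SVP throughout. The barrier of this step: 5.9 kcal/mol at M06-2X/def2-TZVP; 6.3 kcal/mol at ωB97M-V/def2-TZVP; the move, +0.4 kcal/mol. Among the 105 steps of its class computed alike the median move is -0.2 kcal/mol; between -0.5 kcal/mol and +0.1 kcal/mol lie eight of ten: this step lies over the upper end of that span. The class's median move is small, -0.2 kcal/mol, so it is the allowance that counts; for a next step computed alike expect the barrier at ωB97M-V/def2-TZVP within 0.3 kcal/mol of its barrier at M06-2X/def2-TZVP plus the class's median: eight of ten or more of the counted steps lay inside. 0.4 kcal/mol is this step's miss with nothing added, 0.6 kcal/mol its miss with the median added (5.9 kcal/mol gives 5.7 kcal/mol, against 6.3 kcal/mol at ωB97M-V/def2-TZVP); the second is outside the allowance; here the barrier at M06-2X/def2-TZVP taken as it is lies nearer than the sum. This step is one of the 105 steps counted.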